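This saddle point was optimised at one level, so how much does its barrier depend on the level used for the energy afterwards?

Look at the step as drawn: `CC(=O)[N-:5]/[N+:3](C)=[N:2]/C.c1csc([C:4]#[CH:8])c1>>CC(=O)[N:5]1[N:3](C)[N:2](C)[C:4](c2cccs2)=[CH:8]1`. On the left, N5 carries the acetyl group and the formal negative charge. Next to it, N3 carries a methyl group and the formal positive charge, and N2, joined to N3 by a double bond, carries the second methyl group. In the alkyne, C4 bears the thiophene ring and C8 is the terminal carbon with its hydrogen. The step drawn here, read from left to right, is a 1,3-dipolar cycloaddition of an azimine to an alkyne.

Two bonds form, N2-C4 and N5-C8. N2-N3 drops to a single bond, and C4-C8 drops to a double bond. In the product, N5, N3, N2, C4 and C8 make up a five-membered ring. At the saddle point, the reacting atoms form a ring of five atoms.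

The saddle point and the minima on both sides were optimised at B3LYP-D3(BJ)/def2-SVP. The energies at M06-2X/6-311+G(d,p) and ωB97X-D/def2-TZVP are single points on those structures. So what does each of these two levels do to the barrier? How high is the barrier at each level? And what reaction energy belongs to each?

Let us fix the convention: unless something else is named, an energy here is an electronic energy at B3LYP-D3(BJ)/def2-SVP in the gas phase, and a barrier is counted from the separated molecules. Start with the shifts. For the first single-point level, set against B3LYP-D3(BJ)/def2-SVP, M06-2X/6-311+G(d,p)//B3LYP-D3(BJ)/def2-SVP raises the barrier, counted from the separated molecules, by 4.8 kcal/mol, both in electronic energy in the gas phase. Now the second one: set against B3LYP-D3(BJ)/def2-SVP, ωB97X-D/def2-TZVP//B3LYP-D3(BJ)/def2-SVP raises the barrier, counted from the separated molecules, by 8.2 kcal/mol, both in electronic energy in the gas phase.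

As for the barriers themselves, keeping the structures of the saddle point and of the minima on both sides as B3LYP-D3(BJ)/def2-SVP gave them, the barrier in electronic energy above the separated molecules in the gas phase is 5.1 kcal/mol at B3LYP-D3(BJ)/def2-SVP, 9.9 kcal/mol at M06-2X/6-311+G(d,p) and 13.3 kcal/mol at ωB97X-D/def2-TZVP.

Now the whole step, from the separated azimine and alkyne to the ring product. At the level of the optimisation, the calculation arrives at a reaction energy in electronic energy between the separate, relaxed molecules of the two sides at B3LYP-D3(BJ)/def2-SVP in the gas phase that comes to -68.6 kcal/mol. The first single-point level brings a reaction energy in electronic energy between the separate, relaxed molecules of the two sides at M06-2X/6-311+G(d,p)//B3LYP-D3(BJ)/def2-SVP in the gas phase that comes to -66.7 kcal/mol. The second brings a reaction energy in electronic energy between the separate, relaxed molecules of the two sides at ωB97X-D/def2-TZVP//B3LYP-D3(BJ)/def2-SVP in the gas phase that comes to -65.6 kcal/mol.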